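`c1cc(-c2ccoc2)[c:7]([N:8]=[N+:9]=[N-:3])[n:2]c1>>c1cc(-c2ccoc2)[c:7]2[n:8][n:9][n:3][n:2]2c1`

`C[Si](C)(C)Cc1ccc[n:2][c:7]1[N:8]=[N+:9]=[N-:3]>>C[Si](C)(C)Cc1ccc[n:2]2[c:7]1[n:8][n:9][n:3]2`

The two reactions drawn here belong to one class: read from left to right, each is an azide-tetrazole ring closure.

The single change between the two structures is one group on the pyridine ring. In the 3-furyl member that group is a furan ring, bound through a carbon that is not adjacent to the furan oxygen. In the (trimethylsilyl)methyl member it is a methylene carbon bearing a silicon atom with three methyl groups. Everything else in the two azides is the same. C7 carries the azide chain and is bonded to the ring nitrogen N2. Along the chain, N8 is bound to C7, N3 is the terminal nitrogen, and N9 stands between them with its positive formal charge, while N3 has the negative one. In both reactions the new bond N2-N3 forms, and no bond breaks as drawn. C7-N8, drawn single in each azide, gains double-bond character in the new ring. The changed group stands on the ring carbon next to C7, and that ring carbon itself forms and breaks no bond. Each product is bicyclic and neutral in every atom, with a five-membered tetrazole ring fused to the six-membered ring. The tetrazole ring holds C7, N8, N9, N3 and N2, and C7 and N2 belong to both rings.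

Every barrier below is an electronic energy at B3LYP-D3(BJ)/def2-SVP; the two barriers have the same kind of zero: the reactant at its lowest located minimum; at 1.0 kcal/mol or less a gap counts as too close to call; the geometries come from the gas phase for both media.

The 3-furyl member comes to a barrier of 18.4 kcal/mol in the gas phase, the (trimethylsilyl)methyl member to one of 20.0 kcal/mol: the two lie 1.6 kcal/mol apart, and the 3-furyl member has the lower barrier.

In a conductor-like polarizable continuum model of acetonitrile the calculation gives 18.0 kcal/mol for the 3-furyl member and 19.6 kcal/mol for the (trimethylsilyl)methyl member: the two lie 1.6 kcal/mol apart, and the 3-furyl member has the lower barrier.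

The change from the gas phase to the conductor-like model of acetonitrile moves the 3-furyl member's barrier by -0.4 kcal/mol and the (trimethylsilyl)methyl member's by -0.4 kcal/mol; the gap, the (trimethylsilyl)methyl member's barrier less the 3-furyl member's, stays at +1.6 kcal/mol: unchanged to the tenth.

Across 424 counted pairs of 368 reactions in this class, by size, the median move is 1.0 kcal/mol for a barrier and 0.3 kcal/mol for a gap, and eight gaps of ten move by 0.5 kcal/mol or less; where the gap is called in the gas phase, in 82 pairs, the order holds in the conductor-like model of acetonitrile in 59, turns in none and is too close to call in 23; this pair is among those counted.

Should a further pair of this class come up, take the gap in the gas phase as the estimate of the gap in the conductor-like model of acetonitrile, usually to within 0.5 kcal/mol; the barriers themselves move at least twice as far: 1.0 kcal/mol in the median against 0.3 kcal/mol; these numbers are on the change of medium alone, not on how true the continuum model is.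

This pair's gap moves by 0.0 kcal/mol, within the allowance of 0.5 kcal/mol; the pair's order holds: the 3-furyl member has the lower barrier in the gas phase and in the conductor-like model of acetonitrile.

How often such an estimate holds was counted on some computed cases of the class; for further cases it may hold less often.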